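Which bonds have to be made and broken in `CCO/[CH:6]=[CH:1]/[CH2:2][N:9]=[N+:8]=[N-:5]>>CCO[C@H:6]([CH:1]=[CH2:2])[N:5]=[N+:8]=[N-:9]`?

The step drawn here, read from left to right, is a [3,3]-sigmatropic shift of an allylic azide (Winstein rearrangement).

N5-C6 forms and N9-C2 breaks. C2-C1 rises to a double bond, and C1-C6 drops to a single bond.

What is the molecule on the left? It is an open chain with an ethoxy group on C6. C6 carries one hydrogen and is double-bonded to C1. C1 is joined to C2, a methylene carbon, and C2 carries the azide group through N9. In that group N8 is the middle nitrogen, with a positive formal charge, and N5 is the terminal one, with a negative formal charge.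

What is the molecule on the right? C6 is now a stereocentre, drawn with a defined configuration. It bears the ethoxy oxygen, one hydrogen, C1 and N5. C2 is a methylene end, and N9 is the terminal nitrogen of the azide group, with the negative formal charge.

By reaction energy is meant the difference between the reactant and the product, each at its lowest located minimum; the comparison is of electronic energies in the gas phase; one set of geometries, optimised at B3LYP-D3(BJ)/def2-SVP, serves both levels. At M06-2X/def2-TZVP this step's reaction energy is 2.4 kcal/mol; at ωB97M-V/def2-TZVP it is 1.8 kcal/mol, a shift of -0.6 kcal/mol. For this class (108 counted steps), the same change of level shifts the reaction energy by -0.7 kcal/mol in the median, by -1.0 kcal/mol to -0.1 kcal/mol in eight of ten; this step is among those counted and lies inside that span. For a further step in this class, the class's rule gives its reaction energy at ωB97M-V/def2-TZVP as the one at M06-2X/def2-TZVP less 0.7 kcal/mol, with a margin of 0.6 kcal/mol (how far the span above reaches from its median); the margin is on the shift between the two levels alone, not on how accurate either level is. For this step the rule yields 2.4 kcal/mol less 0.7 kcal/mol, that is 1.7 kcal/mol; the calculation at ωB97M-V/def2-TZVP has 1.8 kcal/mol, 0.1 kcal/mol away, inside the margin.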